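Student: What happens to the bonds in `CC(C)(C)/[CH:1]=[CH:4]/[CH2:7][B:9](Cl)Cl>>CC(C)(C)[C@@H:1]([CH:4]=[CH2:7])[B:9](Cl)Cl`, and how high is the barrier of this step?

Tutor: Start with the bonds that have to be made and broken: B9-C1 forms, and B9-C7 breaks. The step drawn here, read from left to right, is a 1,3-borotropic shift of an allylboron compound. Two other bonds belong to the same change. C7-C4 rises to a double bond, and C4-C1 drops to a single bond.

Now read the reactant from its left end. A tert-butyl group, a carbon bearing three methyl groups, is attached to C1, and C1 carries one hydrogen. C1 is doubly bonded to C4, which also carries one hydrogen. The double bond is drawn trans: the tert-butyl group on C1 and C7 on C4 stand on opposite sides of it. C7 is a methylene carbon with two hydrogens, and it joins C4 to boron. B9 has three bonds in all, one to C7 and one to each of two chlorine atoms. Neither chlorine atom changes its bond in this step. The molecule has no ring, and no stereocentre is drawn in it. Both sides of the arrow hold the same atoms, so one molecule rearranges here with no partner.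

In the product, the new bond puts B9 on C1. C1 now bears the tert-butyl group, one hydrogen, B9 and C4, and it is a stereocentre, drawn with one definite configuration. C7 is now a terminal methylene end, with no bond to boron.

The geometries come from B3LYP-D3(BJ)/def2-SVP; the barriers, electronic energies in the gas phase, count from the reactant at its lowest located minimum. The barrier of this step: 23.9 kcal/mol at B3LYP-D3(BJ)/def2-SVP; 26.1 kcal/mol at B3LYP-D3(BJ)/def2-TZVP; the move, +2.2 kcal/mol. Among the 131 steps of its class computed alike the median move is +2.1 kcal/mol; between +1.6 kcal/mol and +3.0 kcal/mol lie eight of ten: this step lies inside that span. A next step of this class computed alike: its barrier at B3LYP-D3(BJ)/def2-SVP plus the class's median, give or take 0.9 kcal/mol, is what to expect at B3LYP-D3(BJ)/def2-TZVP: it held in eight of ten or more of these steps. For this step the sum is 26.0 kcal/mol and the barrier at B3LYP-D3(BJ)/def2-TZVP 26.1 kcal/mol: 0.1 kcal/mol apart, within the allowance; without the median added the miss is 2.2 kcal/mol; this step is itself among the 131 steps counted.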